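`C[N+:2]([C-:6](c1ccccc1F)[CH:1]=[CH2:8])=[CH2:5]>>C[N:2]1[C:6](c2ccccc2F)=[CH:1][CH2:8][CH2:5]1`

`C[N+:2]([C-:6](F)[CH:1]=[CH2:8])=[CH2:5]>>C[N:2]1[C:6](F)=[CH:1][CH2:8][CH2:5]1`

Taken from left to right as drawn, the one reaction is a 1,5-electrocyclisation of a C-vinyl azomethine ylide and so is the other.

One group is swapped between the two: a 2-fluorophenyl ring in the 2-fluorophenyl member, a single fluorine atom in the fluoro member. The atom labels are shared, and one account serves both reactions.

Left-hand side: an open-chain ylide. N2 carries a methyl group and the formal plus charge, with a double bond to the methylene end C5 and a single bond to C6. C6 carries the formal minus charge and is joined to C1, and C1 has a double bond to the terminal C8.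

Right-hand side: a neutral five-membered ring with one nitrogen in it. The ring runs N2, C6, C1, C8, C5 and back to N2.

C5-C8 forms as a new bond and closes the ring. C6-C1 rises to a double bond. The double bonds N2-C5 and C1-C8 are gone: each drops to a single bond. The formal charges on N2 and C6 are gone too.

The changed group sits on C6 on both sides, and C6 is itself an atom whose bonds change. In the fluoro member the fluorine is attached to C6 directly; in the 2-fluorophenyl member it stands on the ring carbon next to the one attached to C6.

Two reaction energies within 1.0 kcal/mol of each other are too close to call; otherwise the more negative one is named as the lower; either member's reaction energy is a difference between the reactant and the product, each at its lowest located minimum: right-hand side less left-hand side; neither the kind of energy nor the level changes: each number is an electronic reaction energy at B3LYP-D3(BJ)/def2-SVP; structures are not part of the comparison: reactants and products are the gas-phase ones in both media.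

For the reaction energy in the gas phase the calculation returns -36.6 kcal/mol for the 2-fluorophenyl member and -39.8 kcal/mol for the fluoro member; the fluoro member's reaction energy is the lower of the two, by 3.2 kcal/mol.

In a conductor-like polarizable continuum model of toluene the reaction energy of the 2-fluorophenyl member is -36.1 kcal/mol and that of the fluoro member -38.3 kcal/mol; the two differ by 2.2 kcal/mol, with the fluoro member the lower.

The difference, the fluoro member's reaction energy less the 2-fluorophenyl member's, is itself a reaction energy: that of a formal exchange, the fluoro member's reaction run forwards and the 2-fluorophenyl member's run backwards.

Between the gas phase and the conductor-like model of toluene the shifts in reaction energy are +0.5 kcal/mol for the 2-fluorophenyl member, +1.5 kcal/mol for the fluoro member; with its sign, the difference is -3.2 kcal/mol before and -2.2 kcal/mol after the change, 1.0 kcal/mol apart.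

For this class the count runs over 122 pairs, which draw on 78 reactions: by size, reaction energies shift by 0.9 kcal/mol in the median and differences change by 0.4 kcal/mol; eight in ten differences change by no more than 0.7 kcal/mol; 107 pairs can be ranked in the gas phase, and in the conductor-like model of toluene the ranking is unchanged in 100, reversed in none and lost, as too close, in 7; this pair was itself counted.

If the pair is a new one of this class, take the difference in the conductor-like model of toluene to be its value in the gas phase: within 0.7 kcal/mol of that value eight times out of ten; of the 107 ranked pairs the ranking survives in 100; one reaction energy alone shifts by 0.9 kcal/mol in the median, at least double the 0.4 kcal/mol of a difference; the 0.7 kcal/mol reflects how the differences scatter, not how accurate the continuum model is.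

The rule, applied to this pair, misses by 1.0 kcal/mol, outside the 0.7 kcal/mol allowed; in the gas phase as in the conductor-like model of toluene, the lower reaction energy belongs to the fluoro member.

How often such an estimate holds was counted on some computed cases of the class; for further cases it may hold less often.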